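Which bonds change in the step `C[C:3](=O)[O:2]/[C:9](C)=[CH:6]\[C:4](c1cccnc1)=[O:1]>>C[C:3](=O)[O:1]/[C:4](c1cccnc1)=[CH:6]\[C:9](C)=[O:2]`, and how high is its barrier?

The bond to be made is O1-C3 and the bond to be broken is O2-C3. C3 is the carbonyl carbon of an acetyl group; it keeps its methyl group and its doubly bonded oxygen on both sides of the arrow, and the only partner it exchanges is the oxygen on its single bond. In the reactant that oxygen is O2, which joins C3 to C9. The new partner is O1, the ketone oxygen on C4. Both oxygens belong to one molecule, linked through the chain O2, C9, C6, C4, O1, and the drawn double bond between C6 and C9 holds O2 and C4 on the same side.

The remaining changes can be read off by counting bonds along that chain. O1 carries C3 in the product, so O1-C4 drops to a single bond. O2 is left with C9 as its one partner, so C9-O2 rises to a double bond. C4 now needs a double bond to its other neighbour, so C4-C6 rises to a double bond, and C6-C9 drops to a single bond. C6 keeps its one hydrogen, C9 its methyl group and C4 its six-membered ring, whose one nitrogen atom takes part in none of these changes. Neither structure bears a formal charge. The reactant is an enol acetate at C9 with a ketone at C4; the product is an enol acetate at C4 with a ketone at C9, and its drawn double bond holds O1 and C9 on the same side.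

Each number in a solvent rests on single points at the gas-phase geometries, in electronic energy at B3LYP-D3(BJ)/def2-SVP, and is set against the gas phase; the barrier is counted from the minimum at the reactant end of the path; up to 0.5 kcal/mol counts as about the same. The calculation gives the passage of C3 from O2 to O1 a barrier of 12.1 kcal/mol in the gas phase. For acetonitrile, the conductor-like model raises the barrier by 0.3 kcal/mol; SMD leaves it unchanged to the tenth of a kcal/mol: both count as about the same as in the gas phase. For toluene, the conductor-like model raises the barrier by 0.2 kcal/mol; SMD lowers it by 0.2 kcal/mol: both count as about the same as in the gas phase. Between the two solvents in the conductor-like model the barrier differs by 0.1 kcal/mol, which counts as about the same. Charges are IAO charges. The labelled atoms are the ketone oxygen O1, the ester oxygen O2, the acetyl carbon C3, the ring-bearing carbon C4, the hydrogen-bearing carbon C6 and the methyl-bearing carbon C9, and at them O1-C3 forms, O2-C3 breaks, C4-C6 rises to a double bond, C9-O2 rises to a double bond, O1-C4 drops to a single bond and C6-C9 drops to a single bond. The labelled atoms bear 0.11 e more charge, whatever its sign, at the transition state than at the reactant end of the path. Take 100 steps computed alike whose labelled atoms bear over 0.10 e more charge, signs aside, at the transition state: acetonitrile in the conductor-like model lowers the barrier in 64 of them, leaves it about the same in 20 and raises it in 16; this step is among the 20 with about the same barrier; in SMD acetonitrile leaves this step's barrier about the same.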